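For the step `[CH:3]#[N+:5][NH-:7].CC(=O)N(C)[CH:8]=[CH2:6]>>CC(=O)N(C)[C@H:8]1[CH:3]=[N:5][NH:7][CH2:6]1`, how far along its path does the saddle point lie, and where does that place it among the steps of its class?

Two bonds have to be made: C3-C8 forms and N7-C6 forms. Among the bonds already there, C3-N5 drops to a double bond and C8-C6 drops to a single bond. The step drawn here, read from left to right, is a 1,3-dipolar cycloaddition of a nitrile imine to an alkene.

The nitrile imine `[CH:3]#[N+:5][NH-:7]` is a chain of three heavy atoms. C3 is its carbon end; it bears one hydrogen and is joined by a triple bond to N5. N5 is the middle atom, with a formal positive charge and no hydrogen. N7 is the nitrogen end, with a formal negative charge and one hydrogen, and a single bond joins it to N5.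

The alkene `[CH2:6]=[CH:8]N(C)C(C)=O` has its double bond between C8 and C6. C6 is a methylene end with two hydrogens and no other group. C8 bears one hydrogen and the nitrogen of an amide group, and that nitrogen also carries a methyl group and an acetyl group. This amide group on C8 is therefore the one substituent other than hydrogen on any of the carbon atoms that react, and it stands directly on the alkene.

As drawn, the carbon end C3 goes to the substituted alkene carbon C8, and the nitrogen end N7 goes to the methylene end C6. The product `CC(=O)N(C)[C@H:8]1[CH:3]=[N:5][NH:7][CH2:6]1` is a ring of five atoms: C8 is bonded to C3, C3 to N5, N5 to N7, N7 to C6, and C6 to C8. In that ring C3 keeps its hydrogen and holds a double bond to N5, and N7 keeps its hydrogen. C6 is now a ring methylene group. The amide group stays on C8, which is a stereocentre drawn with one configuration. The formal charges of the nitrile imine are gone from the product as drawn. At the saddle point the reacting atoms C3, N5, N7, C6 and C8 form a ring of five atoms.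

Counted from the complex of the two partners, the energies are electronic, at B3LYP-D3(BJ)/def2-SVP in the gas phase; how far a bond has come is measured by the share made of its change in Wiberg bond order from end to end of the path. This step's barrier is 17.1 kcal/mol and its reaction energy -46.4 kcal/mol. At the saddle point C3-C8 measures 2.31 Å (bond order 0.28) and N7-C6 measures 2.28 Å (bond order 0.29). At the saddle point the two forming bonds have come 29% of their way on the mean; its class, 273 steps computed alike, has a median of 23%, with eight of ten from 19% to 26%: this step lies over the upper end of that span. Up to a reaction energy of -56.0 kcal/mol, their median, these steps make up the more downhill half, with saddle points at a median of 22%; the other half at 25%: in this class the bonds have come less far at the saddle points of the more downhill steps; this step is of the less downhill half. Its class beside two others computed alike, in the order of their median reaction energies; each gives that median and the median of how far the bonds have come at the saddle points: this step's own class, 273 steps: -56.0 kcal/mol, 23%; 97 steps of the kind a transfer of two hydrogens from an amine borane to a carbonyl group: -15.3 kcal/mol, 38%; 128 steps of the kind a loss of dihydrogen from a five-membered ring (a 1,4-elimination across the ring): +10.1 kcal/mol, 47%. In this step's class the bonds have come within 4 points of the class's median in eight of ten or more of the steps: so much to allow for on a next step of the class; less far the more downhill that next step is.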